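`CO[C:7]([O:8][C@@H:2](Cl)[CH:1]=[CH2:4])=[CH2:9]`

As drawn, both substrates carry the same chain of six reacting atoms: a methylene end C9 doubly bonded to C7, C7 bonded to O8 and to a methoxy group, O8 bonded to C2, C2 bonded to C1, and C1 doubly bonded to the methylene end C4. Only the group on C2 differs: the chloro member `[CH2:4]=[CH:1][C@H:2](Cl)[O:8][C:7](=[CH2:9])OC` has chlorine there, and the trifluoromethyl member `[CH2:4]=[CH:1][C@H:2]([O:8][C:7](=[CH2:9])OC)C(F)(F)F` has a trifluoromethyl group. C2 is itself a reacting atom and loses a bond: O8-C2 breaks, and the two ends of the chain join in the new bond C9-C4. The step ends in the esters `CO[C:7](=[O:8])[CH2:9][CH2:4]/[CH:1]=[CH:2]/Cl` and `CO[C:7](=[O:8])[CH2:9][CH2:4]/[CH:1]=[CH:2]/C(F)(F)F`, where C1 and C2 share a trans double bond.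

The forecaster reasoned that the fragment C2, C1, C4 would carry partial positive charge at the transition state. It reasoned that a group on C2 able to donate into that centre should lower the barrier, and that a group pulling density away should raise it. To the forecaster, chlorine could stabilise that centre through its lone pairs. The forecaster expected the trifluoromethyl group to offer no such donation and to destabilise positive character at C2. The forecaster thought its size would count against it in the boat arrangement as well. The forecaster concluded that the chloro member would have the lower barrier, and that a definite gap would separate the two members.

The level is ωB97M-V/def2-TZVP//B3LYP-D3(BJ)/def2-SVP in the gas phase and the energies are given in electronic energy, unless something else is named; a barrier is counted from the reactant at its lowest located minimum. The blind forecast that the chloro member would have the lower barrier does not hold: the barrier in electronic energy above the reactant at its lowest located minimum at ωB97M-V/def2-TZVP//B3LYP-D3(BJ)/def2-SVP in the gas phase for the chloro member, 29.5 kcal/mol, is higher than that for the trifluoromethyl member, 27.1 kcal/mol. On the size of the separation, the blind forecast of 3.0 kcal/mol for the gap by which the chloro member would lie below the other, both barriers taken in electronic energy above the reactant at its lowest located minimum at ωB97M-V/def2-TZVP//B3LYP-D3(BJ)/def2-SVP in the gas phase, came out 5.4 kcal/mol too large. In the calculation, the barrier in electronic energy above the reactant at its lowest located minimum at ωB97M-V/def2-TZVP//B3LYP-D3(BJ)/def2-SVP in the gas phase of the chloro member lies 2.4 kcal/mol above that of the trifluoromethyl member. Alongside it, the barrier in electronic energy above the reactant at its lowest located minimum at B3LYP-D3(BJ)/def2-SVP in the gas phase for the chloro member, 24.4 kcal/mol, is higher than that for the trifluoromethyl member, 20.7 kcal/mol.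

What stands at each transition state? The reacting atoms of each member form a ring of six atoms, in a boat. Bond orders are Wiberg bond orders in the IAO basis, at B3LYP-D3(BJ)/def2-SVP. The group sits on C2. The bond to look at next is O8-C2. The optimised structures show an O8-C2 distance of 1.84 Å at the transition state of the trifluoromethyl member and an O8-C2 distance of 1.87 Å at the transition state of the chloro member. In terms of bond order, the share of its change in bond order that O8-C2 has made at the transition state of the trifluoromethyl member, 47%, is smaller than that at the transition state of the chloro member, 53%. Then comes the new bond, C9-C4. For this bond, the share of its change in bond order that C9-C4 has made at the transition state of the trifluoromethyl member, 25%, and that at the transition state of the chloro member, 22%, are about the same. Within each member, O8-C2 is further along than C9-C4 at the transition state of the trifluoromethyl member, and at the transition state of the chloro member, O8-C2 is further along than C9-C4. Along the path, the transition state is early in both members. For the end of the step, the reaction energy in electronic energy between the separate, relaxed molecules of the two sides at ωB97M-V/def2-TZVP//B3LYP-D3(BJ)/def2-SVP in the gas phase for the chloro member, -34.9 kcal/mol, is higher than that for the trifluoromethyl member, -38.7 kcal/mol.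

Back at the saddle point, C9-C4 at the transition state of the trifluoromethyl member, 2.51 Å, is shorter than that bond at the transition state of the chloro member, 2.59 Å. And the C9-C4 distance at the transition state, does it go along with the barrier in this pair?

In this pair the lower barrier in electronic energy above the reactant at its lowest located minimum at ωB97M-V/def2-TZVP//B3LYP-D3(BJ)/def2-SVP in the gas phase goes with the shorter C9-C4 distance at the transition state.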